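In `CCO[C@@H:3]([CH:6]=[CH2:5])[O:4][C:7]#[N:9]` the carbon C3 carries three groups besides its hydrogen: an ethoxy group, a vinyl group made up of C6 and the terminal methylene C5, and the cyanate group, which is attached through O4. The cyanate carbon C7 lies between O4 and the terminal nitrogen N9, to which it is drawn with a triple bond. The product `CCO/[CH:3]=[CH:6]/[CH2:5][N:9]=[C:7]=[O:4]` has the same atoms joined differently. N9 is now attached to C5, the oxygen O4 has left C3, and the ethoxy group sits on a double bond. Read as bond changes, N9-C5 forms and O4-C3 breaks. C3-C6 rises to a double bond, C6-C5 drops to a single bond, C7-O4 rises to a double bond, and N9-C7 drops to a double bond. The atoms C3, O4, C7, N9, C5 and C6 take part, and at the transition state the reacting atoms form a ring of six.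

The drawn structures leave the energetics open. How high does the saddle point lie above the reactant? How does that height depend on the method used to evaluate it, and on the medium placed around the molecule?

A convention is needed for any such figure: barriers are counted from the reactant at its lowest located minimum; unless something else is named they are given in electronic energy, in the gas phase, at ωB97M-V/def2-TZVP//B3LYP-D3(BJ)/def2-SVP. Under this convention the rearrangement has a barrier in electronic energy above the reactant at its lowest located minimum at ωB97M-V/def2-TZVP//B3LYP-D3(BJ)/def2-SVP in the gas phase that comes to 11.9 kcal/mol.

That value is one of several for the same stationary points: with the saddle point and the minima on both sides kept as optimised at B3LYP-D3(BJ)/def2-SVP, the barrier in electronic energy above the reactant at its lowest located minimum in the gas phase comes to 6.8 kcal/mol at B3LYP-D3(BJ)/def2-SVP, 13.5 kcal/mol at M06-2X/def2-TZVP, 10.3 kcal/mol at ωB97X-D/6-311+G(d,p), 12.5 kcal/mol at ωB97X-D/def2-SVP and 11.9 kcal/mol at ωB97M-V/def2-TZVP. Each alternative can also be set against the method that produced the geometries. In electronic energy in the gas phase, the change from B3LYP-D3(BJ)/def2-SVP to M06-2X/def2-TZVP//B3LYP-D3(BJ)/def2-SVP raises the barrier, counted from the reactant at its lowest located minimum, by 6.7 kcal/mol. For the range-separated functional with the triple-zeta Pople-type basis, in electronic energy in the gas phase, the change from B3LYP-D3(BJ)/def2-SVP to ωB97X-D/6-311+G(d,p)//B3LYP-D3(BJ)/def2-SVP raises the barrier, counted from the reactant at its lowest located minimum, by 3.6 kcal/mol. In electronic energy in the gas phase, the change from B3LYP-D3(BJ)/def2-SVP to ωB97X-D/def2-SVP//B3LYP-D3(BJ)/def2-SVP raises the barrier, counted from the reactant at its lowest located minimum, by 5.8 kcal/mol.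

The remaining variable is the medium, treated by continuum models for two solvents. For toluene, going from the gas phase to a conductor-like polarizable continuum model of toluene at B3LYP-D3(BJ)/def2-SVP, in electronic energy, lowers the barrier, counted from the reactant at its lowest located minimum, by 2.3 kcal/mol, and going from the gas phase to the SMD (solvation model based on density) continuum model of toluene at B3LYP-D3(BJ)/def2-SVP, in electronic energy, lowers the barrier, counted from the reactant at its lowest located minimum, by 2.4 kcal/mol. For acetonitrile, going from the gas phase to a conductor-like polarizable continuum model of acetonitrile at B3LYP-D3(BJ)/def2-SVP, in electronic energy, lowers the barrier, counted from the reactant at its lowest located minimum, by 4.5 kcal/mol. Going from the gas phase to the SMD (solvation model based on density) continuum model of acetonitrile at B3LYP-D3(BJ)/def2-SVP, in electronic energy, lowers the barrier, counted from the reactant at its lowest located minimum, by 5.0 kcal/mol.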